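What happens at the reacting atoms of this step, and how far along its path does the saddle point lie?

Let us take it slowly and begin with the reaction as drawn: `O=[c:5]1[o:4][n:3][c:1]([CH2:9]c2ccc(-c3ccco3)cc2)[o:7]1>>O=[C:5]=[O:4].c1coc(-c2ccc([CH2:9][N:3]=[C:1]=[O:7])cc2)c1`. Read the reactant by its labels. C1 is a ring carbon, and its one substituent outside the ring is the methylene carbon C9. C9 carries a benzene ring, and at the para position of that benzene ring stands a furan ring, joined through the carbon next to the furan oxygen. Neither of these two rings is bonded to C1 directly: C9 stands between. The ring neighbours of C1 are N3 and O7. N3 bears no substituent, being bonded to C1 and O4 alone. O4 links N3 to C5, and C5 bears a carbonyl oxygen outside the ring and is bonded to O7 as well. Counted round, the ring holds five atoms: C1, N3, O4, C5 and O7.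

As drawn, from left to right, this step is a loss of carbon dioxide from a dioxazolone to an isocyanate (the Lossen type).

Now follow the atoms across the arrow. On the right stand two molecules, `O=[C:5]=[O:4]` and `[O:7]=[C:1]=[N:3][CH2:9]c1ccc(-c2ccco2)cc1`. The molecule `O=[C:5]=[O:4]` holds C5, O4 and the carbonyl oxygen that C5 bore in the ring. The molecule `[O:7]=[C:1]=[N:3][CH2:9]c1ccc(-c2ccco2)cc1` holds the chain C9, N3, C1, O7, with the benzene ring and the furan ring still on C9. Four bonds form or break: one forms and three break. C9-C1 breaks and C9-N3 forms, so the methylene carbon passes from C1 to N3 and takes its whole substituent with it. N3-O4 breaks and C5-O7 breaks, so the ring opens at two places and the unit around C5 comes away. C1-O7 rises to a double bond, and O4-C5 rises to a double bond. The link between N3 and C1 stays in place, and the benzene ring and the furan ring keep their bonds as drawn. All of this happens in the same step. The four bonds to follow along the path are C9-N3, C9-C1, N3-O4 and C5-O7.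

How far a bond has come means the share that it has made of its change in Wiberg bond order between the path's two ends; energies are electronic, at B3LYP-D3(BJ)/def2-SVP, in the gas phase, counted from the minimum at the reactant end of the path. The barrier comes to 37.0 kcal/mol, the reaction energy to -44.6 kcal/mol. The saddle point has C9-N3 at 2.24 Å (bond order 0.12), C9-C1 at 1.58 Å (bond order 0.80), N3-O4 at 1.94 Å (bond order 0.35) and C5-O7 at 2.14 Å (bond order 0.19). At the saddle point the four forming and breaking bonds have come 44% of their way on the mean; its class, 65 steps computed alike, has a median of 45%, with eight of ten from 44% to 46%: this step lies at the lower edge of that span, within a point of its end. Up to a reaction energy of -46.0 kcal/mol, their median, these steps make up the more downhill half, with saddle points at a median of 45%; the other half at 46%: within a point of each other: in this class the two halves do not part; this step is of the less downhill half. Its class beside two others computed alike, in the order of their median reaction energies; each gives that median and the median of how far the bonds have come at the saddle points: this step's own class, 65 steps: -46.0 kcal/mol, 45%; 90 steps of the kind a Wolff rearrangement: -23.2 kcal/mol, 40%; 210 steps of the kind an electrocyclic ring opening of a cyclobutene: -9.5 kcal/mol, 45%. On a next step of this step's class allow for one point to either side of the class's median: eight of ten or more of its steps lie within that. At the more reliable ωB97M-V/def2-TZVP the median reaction energy for the Wolff rearrangement would be about -33 kcal/mol in place of -23.2 kcal/mol.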